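I start with what is drawn. The reactant is `O=C1CC=CCN1`, a six-membered ring. With labels it is `C1[C:4](=[O:6])N[CH2:1][CH:7]=[CH:5]1`. C4 is the carbonyl carbon and O6 is its oxygen. C4 has the ring nitrogen on one side and a methylene group on the other. C1 sits on the far side of that nitrogen. C1 carries H1. C1 is also joined to C7, and C7 is double-bonded to C5. That places the carbon bearing H1 between a nitrogen and an alkene carbon.

Now the product, `C1[C+:4]([OH:6])N[CH-:1][CH:7]=[CH:5]1`. The former H1 is on O6. C1 is drawn with a negative formal charge, C4 with a positive one. I fix the bond changes. C1-H1 breaks. O6-H1 forms. O6-C4 drops to a single bond. The ring atoms stay connected as they were. The nitrogen keeps its own hydrogen. The whole step is `C1[C:4](=[O:6])N[CH2:1][CH:7]=[CH:5]1>>C1[C+:4]([OH:6])N[CH-:1][CH:7]=[CH:5]1`.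

I commit to that: one hydrogen travels from C1 to O6 across the nitrogen, and a neutral ring turns into one drawn with two separated formal charges.

What is open now? How high is the saddle point for this transfer? How much energy does the charge-separated product cost? And how do those numbers differ from one level to the next, when the structures are kept as they were optimised?

I need a convention before any energy: the level is B3LYP-D3(BJ)/def2-SVP in the gas phase and the energies are given in electronic energy, unless something else is named; a barrier is counted from the minimum at the reactant end of the path.

I take the geometry's own level as the start. For the climb to the saddle point the computation yields a barrier of 90.9 kcal/mol in electronic energy above the minimum at the reactant end of the path at B3LYP-D3(BJ)/def2-SVP in the gas phase. For the product end I read a reaction energy of 48.0 kcal/mol in electronic energy between the minima at the two ends of the path at B3LYP-D3(BJ)/def2-SVP in the gas phase.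

Next I take the same functional with the dispersion term removed, as a single point on each stored structure. The saddle point then stands at a barrier of 92.1 kcal/mol in electronic energy above the minimum at the reactant end of the path at B3LYP/def2-SVP//B3LYP-D3(BJ)/def2-SVP in the gas phase. On the role of that term, at B3LYP-D3(BJ)/def2-SVP, in electronic energy, the D3(BJ) dispersion term lowers the barrier, counted from the minimum at the reactant end of the path, by 1.2 kcal/mol. The product end comes out as a reaction energy of 48.2 kcal/mol in electronic energy between the minima at the two ends of the path at B3LYP/def2-SVP//B3LYP-D3(BJ)/def2-SVP in the gas phase.

Now the next level by name. What does it give for the transfer? I find a barrier of 93.4 kcal/mol in electronic energy above the minimum at the reactant end of the path at M06-2X/def2-TZVP//B3LYP-D3(BJ)/def2-SVP in the gas phase. Against the starting level, going from B3LYP-D3(BJ)/def2-SVP to M06-2X/def2-TZVP//B3LYP-D3(BJ)/def2-SVP, in electronic energy in the gas phase, raises the barrier, counted from the minimum at the reactant end of the path, by 2.5 kcal/mol. For the two minima this calculation has a reaction energy of 48.7 kcal/mol in electronic energy between the minima at the two ends of the path at M06-2X/def2-TZVP//B3LYP-D3(BJ)/def2-SVP in the gas phase.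

One level remains. The product end is a reaction energy of 51.2 kcal/mol in electronic energy between the minima at the two ends of the path at ωB97M-V/def2-TZVP//B3LYP-D3(BJ)/def2-SVP in the gas phase. The hydrogen transfer carries a barrier of 93.3 kcal/mol in electronic energy above the minimum at the reactant end of the path at ωB97M-V/def2-TZVP//B3LYP-D3(BJ)/def2-SVP in the gas phase. Set beside the geometry's own level, going from B3LYP-D3(BJ)/def2-SVP to ωB97M-V/def2-TZVP//B3LYP-D3(BJ)/def2-SVP, in electronic energy in the gas phase, raises the barrier, counted from the minimum at the reactant end of the path, by 2.4 kcal/mol.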